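`CCC(=O)[C:7]1=[CH:5][CH2:3][C:6](=[O:8])[C@@H:2]1C`

How does the group on C7 of this ring change the barrier for losing carbon monoxide?

Let us take it slowly, and start with the one position that varies: the group on C7. Seven groups are tried there: propanoyl, isobutyl, acetyl(methyl)amino, isopropyl, ethoxycarbonyl, ethyl and methyl. Everything else in the molecule stays as it is. Every reactant here is a five-membered ring as drawn.

Now walk round that ring in the propanoyl member, `CCC(=O)[C:7]1=[CH:5][CH2:3][C:6](=[O:8])[C@@H:2]1C`. C7 carries the group and is double-bonded to C5. C5 is joined to C3, and C3 to C6, the carbonyl carbon that holds O8. C6 is joined to C2, which bears a methyl group and is bonded back to C7.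

The reaction is the same in all seven members, and here it is for the propanoyl one: `CCC(=O)[C:7]1=[CH:5][CH2:3][C:6](=[O:8])[C@@H:2]1C>>CCC(=O)/[C:7]([CH:5]=[CH2:3])=[CH:2]\C.[C-:6]#[O+:8]`. Two bonds break, C3-C6 and C2-C6, and C6 leaves with O8 as carbon monoxide, `[C-]#[O+]`. The ring is gone, and an open chain remains, the diene `[CH2:3]=[CH:5]/[C:7](=[CH:2]/C)C(=O)CC`. In that chain C3-C5 rises to a double bond, C7-C2 rises to a double bond, and C5-C7 drops to a single bond, while in the carbon monoxide C6-O8 rises to a triple bond.

Where does the varied group sit relative to all this? C7 is part of the changing chain, and it is bonded to C2, one of the two carbons that part from C6. The group itself touches neither breaking bond. C7 lies two bonds from C6 by way of C2.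

What differs from member to member, then, is the atom attached to C7, and that gives three sets. In the propanoyl member and the ethoxycarbonyl member, `CCOC(=O)C1=CCC(=O)[C@@H]1C`, it is a carbonyl carbon. In the acetyl(methyl)amino member, `CC(=O)N(C)C1=CCC(=O)[C@H]1C`, it is a nitrogen that carries a methyl group and an acetyl group. In the isobutyl, isopropyl, ethyl and methyl members it is a saturated carbon, as in `CC1=CCC(=O)[C@H]1C`.

That leaves two open questions. How high is each barrier? And which other quantity moves along with it: the reaction energy, a length at the transition state, or a charge? We will take them one at a time.

What follows is electronic energy at ωB97M-V/def2-TZVP on geometries from B3LYP-D3(BJ)/def2-SVP in the gas phase wherever nothing else is named, with each barrier counted from the reactant at its lowest located minimum.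

Begin by setting a carbonyl member beside a saturated one: the barrier in electronic energy above the reactant at its lowest located minimum at ωB97M-V/def2-TZVP//B3LYP-D3(BJ)/def2-SVP in the gas phase for the isobutyl member, 56.8 kcal/mol, is higher than that for the propanoyl member, 55.1 kcal/mol. The second carbonyl member gets the same treatment: the barrier in electronic energy above the reactant at its lowest located minimum at ωB97M-V/def2-TZVP//B3LYP-D3(BJ)/def2-SVP in the gas phase for the ethyl member, 56.2 kcal/mol, is higher than that for the ethoxycarbonyl member, 54.3 kcal/mol. For the nitrogen member, the calculation offers this neighbour: the barrier in electronic energy above the reactant at its lowest located minimum at ωB97M-V/def2-TZVP//B3LYP-D3(BJ)/def2-SVP in the gas phase for the isopropyl member, 56.6 kcal/mol, is higher than that for the acetyl(methyl)amino member, 54.5 kcal/mol. That leaves a 55.9 kcal/mol barrier in electronic energy above the reactant at its lowest located minimum at ωB97M-V/def2-TZVP//B3LYP-D3(BJ)/def2-SVP in the gas phase for the methyl member. Across all seven, the calculation finds a range of 2.5 kcal/mol between the lowest and the highest value of the barrier in electronic energy above the reactant at its lowest located minimum at ωB97M-V/def2-TZVP//B3LYP-D3(BJ)/def2-SVP in the gas phase in the series.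

Take the reaction energy next. In the calculation, in rising order of the reaction energy in electronic energy between the separate, relaxed molecules of the two sides at ωB97M-V/def2-TZVP//B3LYP-D3(BJ)/def2-SVP in the gas phase: the acetyl(methyl)amino member, 22.6 kcal/mol; the methyl member, 25.2 kcal/mol, and the isobutyl member, 25.7 kcal/mol, and the ethyl member, 25.8 kcal/mol, about the same; the ethoxycarbonyl member, 28.4 kcal/mol, and the propanoyl member, 28.9 kcal/mol, and the isopropyl member, 29.3 kcal/mol, about the same.

Does the reaction energy go along with the barrier here?

Among the seven members, in five of the nine pairs that differ in both, the lower barrier in electronic energy above the reactant at its lowest located minimum at ωB97M-V/def2-TZVP//B3LYP-D3(BJ)/def2-SVP in the gas phase goes with the higher reaction energy between the separate, relaxed molecules of the two sides, in the other four with the lower: the two do not go one way together; in two further pairs the barrier differs though the reaction energy does not.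

Now the transition state itself. By bond order is meant the Wiberg bond order in the IAO basis, by charge the IAO charge, at B3LYP-D3(BJ)/def2-SVP. Where does this structure stand on the way from ring to open chain? In the calculation, the transition state is central in all seven members.

Two lengths describe that structure, one for each of the bonds that break. Take C3-C6 alone to begin with. In rising order of the length of C3-C6 at the transition state: the isobutyl member, 2.11 Å, and the acetyl(methyl)amino member, 2.12 Å, and the ethyl member, 2.12 Å, and the isopropyl member, 2.12 Å, and the methyl member, 2.13 Å, about the same; the ethoxycarbonyl member, 2.20 Å, and the propanoyl member, 2.22 Å, about the same.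

Does the C3-C6 distance at the transition state go along with the barrier?

Among the seven members, in every pair that differs in both, the lower barrier in electronic energy above the reactant at its lowest located minimum at ωB97M-V/def2-TZVP//B3LYP-D3(BJ)/def2-SVP in the gas phase goes with the longer C3-C6 distance at the transition state; in four further pairs the barrier differs though that distance does not.

Now the length of C2-C6. In rising order of the length of C2-C6 at the transition state: the propanoyl member, 2.05 Å, and the ethoxycarbonyl member, 2.06 Å, about the same; the isopropyl member, 2.10 Å, and the acetyl(methyl)amino member, 2.11 Å, and the ethyl member, 2.11 Å, and the methyl member, 2.11 Å, and the isobutyl member, 2.12 Å, about the same.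

It also helps to hold the two lengths of one member side by side. In the two members with a carbonyl carbon on C7, C3-C6 at the transition state of the propanoyl member, 2.22 Å, is longer than C2-C6, 2.05 Å, and C3-C6 at the transition state of the ethoxycarbonyl member, 2.20 Å, is longer than C2-C6, 2.06 Å. Turn to the nitrogen member: C3-C6 at the transition state of the acetyl(methyl)amino member, 2.12 Å, and C2-C6, 2.11 Å, are about the same, and C3-C6 and C2-C6 are about equally far along at the transition state of the acetyl(methyl)amino member. From the saturated set, take the ethyl member: C3-C6 at the transition state of the ethyl member, 2.12 Å, and C2-C6, 2.11 Å, are about the same, and at the transition state of the ethyl member, C3-C6 and C2-C6 are about equally far along.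

The charge comes next. Look at C2, the ring carbon that bears the methyl group and is bonded to both C7 and C6 in the reactant. In rising order of the charge on C2 at the transition state: the acetyl(methyl)amino member, -0.12 e, and the ethyl member, -0.11 e, and the isobutyl member, -0.11 e, and the isopropyl member, -0.11 e, and the methyl member, -0.11 e, about the same; the ethoxycarbonyl member, -0.07 e, and the propanoyl member, -0.06 e, about the same.

Does the charge on C2 at the transition state go along with the barrier?

Among the seven members, in every pair that differs in both, the lower barrier in electronic energy above the reactant at its lowest located minimum at ωB97M-V/def2-TZVP//B3LYP-D3(BJ)/def2-SVP in the gas phase goes with the less negative charge on C2 at the transition state; in four further pairs the barrier differs though that charge does not.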